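`C[CH2:6][N:9](/[N:1]=[NH+]/O)[CH2-:8]>>C[CH2:6][CH2:8]/[N:9]=[N:1]/NO`

Of the bond from the ethyl methylene carbon to the central nitrogen and the bond from that carbon to the anionic methylene carbon, which has come furthest at the transition state?

As drawn, the reactant `C[CH2:6][N:9](/[N:1]=[NH+]/O)[CH2-:8]` has a central nitrogen that holds an ethyl group, an anionic methylene group and a nitrogen chain ending in a hydroxyl group. The product `C[CH2:6][CH2:8]/[N:9]=[N:1]/NO` has a propyl chain on that nitrogen. C8-C6 forms and C6-N9 breaks.

In the order reactant end of the path, transition state, product end, the bonds that change have these Wiberg orders (IAO basis, at B3LYP-D3(BJ)/def2-SVP): C8-C6 0.01, 0.35, 1.00; C6-N9 0.93, 0.33, 0.01; C8-N9 1.53, 1.45, 1.01; N1-N9 1.27, 1.52, 1.79; the bond from N1 to the hydroxyl-bearing nitrogen also changes, from double to single as drawn.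

For the two bonds at the ethyl methylene carbon C6, at the transition state C6-N9, which breaks, has gone through 65% of its change in bond order, the most among the bonds that form or break, and C8-C6, which forms, through 35%, the least.

In the mode that belongs to the single imaginary frequency of 581i cm-1 at the transition state, C6-N9 has the largest share of the stretching of the two forming and breaking bonds: 59%.

In e, and once more in the order reactant end of the path, transition state, product end, the labelled atoms bear these IAO charges, at B3LYP-D3(BJ)/def2-SVP: C8 -0.28, -0.16, -0.13; C6 -0.15, -0.16, -0.22; N9 0.16, -0.03, -0.21; N1 -0.29, -0.25, -0.04.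

N9 is the central nitrogen, joined in the reactant to the ethyl group, to the methylene group and to the nitrogen chain; the largest shift toward negative charge among the labelled atoms on the way to the transition state is N9's: 0.19 e.

C8 is the methylene carbon drawn with the formal negative charge, next to N9; among the labelled atoms C8 has become more positive by 0.12 e on the way to the transition state, more than any other.

Added up over the changing bonds that end at one atom, the Wiberg orders at the reactant end of the path, at the transition state and at the product end come to: N9 (C6-N9, C8-N9 and N1-N9): 3.73, 3.30, 2.81, at the transition state neither lowest nor highest by as much as 0.10; C8 (C8-C6 and C8-N9): 1.54, 1.80, 2.01, at the transition state neither lowest nor highest by as much as 0.10.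

For the passage of the ethyl group from the nitrogen N9 to the carbon C8, the calculation finds a barrier of 52.9 kcal/mol in electronic energy above the minimum at the reactant end of the path at ωB97M-V/def2-TZVP//B3LYP-D3(BJ)/def2-SVP in the gas phase.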